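Look at the step as drawn: `[CH2:6]=[CH:7][CH:1]=[CH2:2].C[CH:4]=[S:3]>>C[C@@H:4]1[CH2:6][CH:7]=[CH:1][CH2:2][S:3]1`. On the sulfur partner, C4 carries a methyl group and one hydrogen, and S3 is bonded to C4 alone, by a double bond. On the diene, C6 and C2 are plain methylene ends, and the inner carbons C7 and C1 each bear one hydrogen. The step drawn here, read from left to right, is a hetero-Diels-Alder reaction of a diene with a thiocarbonyl compound.

Which bonds change? Two bonds form, C6-C4 and C2-S3. C4-S3 drops to a single bond, C6-C7 and C1-C2 drop to single bonds, and C7-C1 rises to a double bond.

Where was the geometry found? The saddle point and the minima on both sides were optimised at B3LYP-D3(BJ)/def2-SVP in the gas phase, and every other level you meet below is a single point on those geometries. At the saddle point the reacting atoms form a ring of six atoms, and the arrangement is exo. Two questions stay open. How high is the barrier, and how far does the number differ from level to level?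

For the energies, unless something else is named, an energy here is an electronic energy at B3LYP-D3(BJ)/def2-SVP in the gas phase, and a barrier is counted from the separated molecules. The calculation finds a 5.3 kcal/mol barrier in electronic energy above the separated molecules at B3LYP-D3(BJ)/def2-SVP in the gas phase, and beside it a reaction energy of -41.3 kcal/mol in electronic energy between the separate, relaxed molecules of the two sides at B3LYP-D3(BJ)/def2-SVP in the gas phase.

Now take away the dispersion term: what does B3LYP/def2-SVP give? You get a 13.7 kcal/mol barrier in electronic energy above the separated molecules at B3LYP/def2-SVP//B3LYP-D3(BJ)/def2-SVP in the gas phase, and next to it a reaction energy of -34.0 kcal/mol in electronic energy between the separate, relaxed molecules of the two sides at B3LYP/def2-SVP//B3LYP-D3(BJ)/def2-SVP in the gas phase. At B3LYP-D3(BJ)/def2-SVP, in electronic energy, the D3(BJ) dispersion term lowers the barrier, counted from the separated molecules, by 8.4 kcal/mol.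

Next, a change of both method and basis set. What does M06-2X/def2-TZVP give? Its answer is a 9.8 kcal/mol barrier in electronic energy above the separated molecules at M06-2X/def2-TZVP//B3LYP-D3(BJ)/def2-SVP in the gas phase, with a reaction energy of -42.4 kcal/mol in electronic energy between the separate, relaxed molecules of the two sides at M06-2X/def2-TZVP//B3LYP-D3(BJ)/def2-SVP in the gas phase. Set against B3LYP-D3(BJ)/def2-SVP, M06-2X/def2-TZVP//B3LYP-D3(BJ)/def2-SVP raises the barrier, counted from the separated molecules, by 4.5 kcal/mol, both in electronic energy in the gas phase.

And PBE0-D3(BJ)/def2-TZVP? Here you read a 5.6 kcal/mol barrier in electronic energy above the separated molecules at PBE0-D3(BJ)/def2-TZVP//B3LYP-D3(BJ)/def2-SVP in the gas phase, with a reaction energy of -47.3 kcal/mol in electronic energy between the separate, relaxed molecules of the two sides at PBE0-D3(BJ)/def2-TZVP//B3LYP-D3(BJ)/def2-SVP in the gas phase. Set against B3LYP-D3(BJ)/def2-SVP, PBE0-D3(BJ)/def2-TZVP//B3LYP-D3(BJ)/def2-SVP moves the barrier, counted from the separated molecules, by 0.3 kcal/mol, which counts as about the same, both in electronic energy in the gas phase.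

Last of all, you find a 12.5 kcal/mol barrier in electronic energy above the separated molecules at ωB97X-D/def2-TZVP//B3LYP-D3(BJ)/def2-SVP in the gas phase, with a reaction energy of -42.4 kcal/mol in electronic energy between the separate, relaxed molecules of the two sides at ωB97X-D/def2-TZVP//B3LYP-D3(BJ)/def2-SVP in the gas phase. Set against B3LYP-D3(BJ)/def2-SVP, ωB97X-D/def2-TZVP//B3LYP-D3(BJ)/def2-SVP raises the barrier, counted from the separated molecules, by 7.2 kcal/mol, both in electronic energy in the gas phase.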